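In `Br[C:1]([CH:2]=[CH2:6])=[CH2:8].C/[N:3]=[CH:9]/c1cccnc1>>C[N:3]1[CH2:8][C:1](Br)=[CH:2][CH2:6][C@@H:9]1c1cccnc1`, a bromine sits on C1, between the methylene end C8 and C2, and C2 is bonded to the second methylene end, C6. On the other partner, N3 carries a methyl group and C9 carries a hydrogen and a pyridine ring. Two bonds form, C6-C9 and C8-N3, and the product closes a six-membered ring. C2-C1 rises to a double bond. C6-C2 drops to a single bond, C1-C8 drops to a single bond and C9-N3 drops to a single bond. The step drawn here, read from left to right, is a hetero-Diels-Alder reaction of a diene with a heterodienophile. The path treated is the exo one, with a ring of six reacting atoms at the transition state.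

The forecaster reasoned that the imine had no acid or electron-withdrawing activation to lower its empty orbital. The pyridine ring on C9 should help somewhat by pulling electron density. The bromine on C1 would add little to the nucleophilicity of the diene. The forecaster reasoned that the diene would have to pay for the conformation it needed. All of this should raise the barrier of the thermal step. The forecaster argued that spending two pi bonds on two sigma bonds in a six-membered ring would release much energy. It reasoned that a carbon-nitrogen pi bond was worth more than a carbon-carbon one, so the release should be somewhat smaller than in an all-carbon case.

Here the level is ωB97M-V/def2-TZVP//B3LYP-D3(BJ)/def2-SVP in the gas phase, energies are told in electronic energy and a barrier is measured from the separated molecules, save where something else is named. The calculation finds a barrier of 22.1 kcal/mol above the separated molecules, in electronic energy at ωB97M-V/def2-TZVP//B3LYP-D3(BJ)/def2-SVP in the gas phase. On the barrier, the blind forecast of 27.0 kcal/mol for the barrier in electronic energy above the separated molecules at ωB97M-V/def2-TZVP//B3LYP-D3(BJ)/def2-SVP in the gas phase was 4.9 kcal/mol too high.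

Other levels can be applied to the same structures. Keeping the structures of the saddle point and of the minima on both sides as B3LYP-D3(BJ)/def2-SVP gave them, the barrier in electronic energy above the separated molecules in the gas phase is 14.5 kcal/mol at B3LYP-D3(BJ)/def2-SVP, 17.7 kcal/mol at M06-2X/6-31G(d), 20.5 kcal/mol at M06-2X/def2-TZVP and 22.1 kcal/mol at ωB97M-V/def2-TZVP. Going from B3LYP-D3(BJ)/def2-SVP to M06-2X/6-31G(d)//B3LYP-D3(BJ)/def2-SVP, in electronic energy in the gas phase, raises the barrier, counted from the separated molecules, by 3.2 kcal/mol. In the same comparison, going from B3LYP-D3(BJ)/def2-SVP to M06-2X/def2-TZVP//B3LYP-D3(BJ)/def2-SVP, in electronic energy in the gas phase, raises the barrier, counted from the separated molecules, by 6.0 kcal/mol.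

Four continuum treatments of the medium complete the comparison. In the first, the barrier, counted from the separated molecules, rises by 1.1 kcal/mol on the way from the gas phase into a conductor-like polarizable continuum model of acetonitrile, at B3LYP-D3(BJ)/def2-SVP, in electronic energy. In the second, the barrier, counted from the separated molecules, moves by 0.3 kcal/mol on the way from the gas phase into the SMD (solvation model based on density) continuum model of acetonitrile, at B3LYP-D3(BJ)/def2-SVP, in electronic energy: the two values count as about the same. In the third, the barrier, counted from the separated molecules, moves by 0.6 kcal/mol on the way from the gas phase into a conductor-like polarizable continuum model of toluene, at B3LYP-D3(BJ)/def2-SVP, in electronic energy: the two values count as about the same. In the fourth, the barrier, counted from the separated molecules, moves by 0.3 kcal/mol on the way from the gas phase into the SMD (solvation model based on density) continuum model of toluene, at B3LYP-D3(BJ)/def2-SVP, in electronic energy: the two values count as about the same.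

Where does the step lead? The step has a -30.5 kcal/mol reaction energy between the minima at the two ends of the path, in electronic energy at ωB97M-V/def2-TZVP//B3LYP-D3(BJ)/def2-SVP in the gas phase. The path also carries a -27.5 kcal/mol reaction energy between the minima at the two ends of the path, in electronic energy at B3LYP-D3(BJ)/def2-SVP in the gas phase. Its two sides show a -33.1 kcal/mol reaction energy between the separate, relaxed molecules of the two sides, in electronic energy at ωB97M-V/def2-TZVP//B3LYP-D3(BJ)/def2-SVP in the gas phase. The blind forecast of -30.0 kcal/mol for the reaction energy in electronic energy between the separate, relaxed molecules of the two sides at ωB97M-V/def2-TZVP//B3LYP-D3(BJ)/def2-SVP in the gas phase was 3.1 kcal/mol too high.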